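Which bonds change when this sulfur ring comes apart, and what is each molecule on the two sides of the step?

Begin with the groups at the reacting atoms in `O=[S:4]1(=O)[CH2:9][CH:1]=[C:8](C(F)(F)F)[CH2:3]1>>O=[S:4]=O.FC(F)(F)[C:8]([CH:1]=[CH2:9])=[CH2:3]`: S4 carries two oxygens, each drawn with a double bond, and its two carbon neighbours, C9 and C3, are methylene carbons. C3 is bonded to C8, which bears the trifluoromethyl group, and C9 is bonded to C1, which bears one hydrogen.

As drawn, from left to right, this step is a cheletropic loss of sulfur dioxide from a 3-sulfolene to a diene.

On the left stands one molecule, `O=[S:4]1(=O)[CH2:9][CH:1]=[C:8](C(F)(F)F)[CH2:3]1`, a ring of five atoms, S4 and four carbons, with its double bond between C1 and C8. On the right stand two separate molecules, sulfur dioxide, `O=[S:4]=O`, and the diene `[CH2:9]=[CH:1][C:8](=[CH2:3])C(F)(F)F`. Two bonds break, C9-S4 and C3-S4, and S4 ends up bonded to its two oxygens alone. C9-C1 rises to a double bond. C8-C3 rises to a double bond as well. C1-C8 drops to a single bond. In the diene, the carbons form the open chain C9, C1, C8, C3, with C9 and C3 as its two methylene ends and the trifluoromethyl group on an inner carbon, right next to the end C3.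

Electronic energies in the gas phase are used throughout; both levels are run on one set of geometries, from B3LYP-D3(BJ)/def2-SVP; reaction energies are differences between the separate, relaxed molecules of the two sides.

From M06-2X/def2-TZVP to ωB97M-V/def2-TZVP this step's reaction energy goes from 16.0 kcal/mol to 17.0 kcal/mol: a shift of +1.0 kcal/mol.

Over 493 counted steps of this class, the median shift is +0.8 kcal/mol, with eight of ten between +0.4 kcal/mol and +1.5 kcal/mol; this step is among those counted and lies inside that span.

On a further step of the class, add 0.8 kcal/mol to its reaction energy at M06-2X/def2-TZVP to estimate the one at ωB97M-V/def2-TZVP; the margin is 0.7 kcal/mol, as far as that span reaches from the median; it is the shift's spread that the margin measures: how near either level comes to the true value is another matter.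

Applied to this step, the rule turns 16.0 kcal/mol into 16.8 kcal/mol (plus 0.8 kcal/mol); the calculation at ωB97M-V/def2-TZVP has 17.0 kcal/mol, a gap of 0.2 kcal/mol, inside the margin.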